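`C[C-:7]([N+:2](C1CC1)=[CH2:3])/[CH:8]=[C:5](/C)[CH3:10]`

Let us take this one slowly, from the drawing, with the marker in hand. N2 bears the formal positive charge. It carries a cyclopropyl ring, and it is double-bonded to C3, a methylene end with two hydrogens. N2 is also joined to C7, which bears the formal negative charge, a methyl group and the vinyl carbon C8. C8 is double-bonded to C5, and C5 carries two methyl groups. One of these methyl groups is C10, and it holds the hydrogen we shall watch, H10.

Here is the step as we draw it: `C[C-:7]([N+:2](C1CC1)=[CH2:3])/[CH:8]=[C:5](/C)[CH3:10]>>C/[C:7]([N:2](C1CC1)[CH3:3])=[CH:8]/[C:5](C)=[CH2:10]`.

As drawn, from left to right, this step is a [1,6] shift of hydrogen from a methyl group, cis to the dipole on the far carbon of the vinyl group, to the methylene end of a vinyl azomethine ylide, giving an N-methyl-1-aminodiene.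

We read the changes off the two sides of the arrow. H10-C3 forms and H10-C10 breaks in the same step. Among the heavy atoms, C10-C5 rises to a double bond, C8-C7 rises to a double bond, C5-C8 drops to a single bond and N2-C3 drops to a single bond. The chain that links the two carbons runs C10, C5, C8, C7, N2, C3: six atoms. On the right of the arrow, C3 carries three hydrogens, the former H10 among them, and C10 has two. N2 and C7 have lost their formal charges, and N2 now bears a methyl group beside the cyclopropyl ring.

Now we need the terms for walking this path. For all that comes, energies are given in electronic energy at B3LYP-D3(BJ)/def2-SVP in the gas phase and a barrier is counted from the minimum at the reactant end of the path, unless something else is named. The bond orders are of Wiberg's kind, in the IAO basis.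

Where does H10 stand between C3 and C10 on the climb? 26% of the way along the stretch of the path in which the bonds change, the electronic energy at B3LYP-D3(BJ)/def2-SVP in the gas phase lies 1.8 kcal/mol above the minimum at the reactant end of the path; H10-C3 measures 1.69 Å (bond order 0.21), H10-C10 measures 1.18 Å (0.73).

Where does the transition state lie? The transition state lies at 36% of the stretch of the path in which the bonds change.

How high does that saddle point stand? The climb comes out as a 2.2 kcal/mol barrier at B3LYP-D3(BJ)/def2-SVP in the gas phase, in electronic energy, above the minimum at the reactant end of the path, with a 4.2 kcal/mol barrier at ωB97M-V/def2-TZVP//B3LYP-D3(BJ)/def2-SVP in the gas phase, in electronic energy, above the minimum at the reactant end of the path beside it.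

And how far have the bond changes come there? Judged by how far the bond changes have come at the transition state, 30% on average (under 40% early, over 60% late), the transition state is early; the per cent of the stretch says where it lies on the way, which is another measure.

Along the path the bonds change in one stage.

We keep our eyes on H10-C3 and H10-C10 as the path goes on toward the right of our board. 97% of the way along the stretch of the path in which the bonds change, the electronic energy at B3LYP-D3(BJ)/def2-SVP in the gas phase lies 19.4 kcal/mol below the minimum at the reactant end of the path; H10-C3 measures 1.10 Å (bond order 0.89), H10-C10 measures 1.97 Å (0.05).

The point at 97% of that stretch is not the path's end: its energy stands 6.2 kcal/mol above the minimum at the product end of the path. The calculation gives a reaction energy of -25.6 kcal/mol at B3LYP-D3(BJ)/def2-SVP in the gas phase, in electronic energy, between the minima at the two ends of the path.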